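Three bonds have to form and two have to break in `CC(=O)O[CH:7]=[CH2:2].CC(C)[C:5](=[O:3])[O:8][OH:6]>>CC(=O)O[C@@H:7]1[CH2:2][O:6]1.CC(C)[C:5]([OH:3])=[O:8]`: C2-O6, C7-O6 and H6-O3 form, while O6-H6 and O6-O8 break.

As drawn, from left to right, this step is an epoxidation of an alkene by a peracid (the Prilezhaev reaction).

What do the structures require of each atom? O6 starts as the terminal oxygen of the peroxy group in `CC(C)[C:5](=[O:3])[O:8][OH:6]`, bonded to O8 and H6. It ends bridging C2 and C7 in `CC(=O)O[C@@H:7]1[CH2:2][O:6]1`, which carries a three-membered ring of two carbons and one oxygen. C2-C7 drops to a single bond. H6 passes to O3. On the acid side, O8-C5 rises to a double bond and C5-O3 drops to a single bond, which leaves `CC(C)C(=O)O`.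

Where do the geometries come from? The saddle point and the minima on both sides were optimised at B3LYP-D3(BJ)/def2-SVP, and each other level is a single point on those geometries.

How high does the saddle point stand?

Here the level is B3LYP-D3(BJ)/def2-SVP in the gas phase, energies are told in electronic energy and a barrier is measured from the separated molecules, save where something else is named. The calculation gives a 14.0 kcal/mol barrier above the separated molecules, in electronic energy at B3LYP-D3(BJ)/def2-SVP in the gas phase.

What do the single points make of this barrier? A change of basis set alone leads to a 14.9 kcal/mol barrier above the separated molecules, in electronic energy at B3LYP-D3(BJ)/def2-TZVP//B3LYP-D3(BJ)/def2-SVP in the gas phase. A change of functional, with the basis set of the geometry kept, leads to a 17.4 kcal/mol barrier above the separated molecules, in electronic energy at PBE0-D3(BJ)/def2-SVP//B3LYP-D3(BJ)/def2-SVP in the gas phase. With both changed, the step has an 18.2 kcal/mol barrier above the separated molecules, in electronic energy at PBE0-D3(BJ)/def2-TZVP//B3LYP-D3(BJ)/def2-SVP in the gas phase.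

What separates the two sides of the step in energy? The starting figure is a reaction energy of -47.6 kcal/mol between the separate, relaxed molecules of the two sides, in electronic energy at B3LYP-D3(BJ)/def2-SVP in the gas phase. The first single point brings a reaction energy of -44.9 kcal/mol between the separate, relaxed molecules of the two sides, in electronic energy at B3LYP-D3(BJ)/def2-TZVP//B3LYP-D3(BJ)/def2-SVP in the gas phase. The second brings a reaction energy of -53.1 kcal/mol between the separate, relaxed molecules of the two sides, in electronic energy at PBE0-D3(BJ)/def2-SVP//B3LYP-D3(BJ)/def2-SVP in the gas phase. The third brings a reaction energy of -50.4 kcal/mol between the separate, relaxed molecules of the two sides, in electronic energy at PBE0-D3(BJ)/def2-TZVP//B3LYP-D3(BJ)/def2-SVP in the gas phase.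

How large is each shift of the barrier against the level of the geometry? In the order of the single points, from B3LYP-D3(BJ)/def2-SVP to B3LYP-D3(BJ)/def2-TZVP//B3LYP-D3(BJ)/def2-SVP the barrier, counted from the separated molecules, moves by 0.9 kcal/mol: the two values count as about the same; both barriers are in electronic energy in the gas phase. For the second, from B3LYP-D3(BJ)/def2-SVP to PBE0-D3(BJ)/def2-SVP//B3LYP-D3(BJ)/def2-SVP the barrier, counted from the separated molecules, rises by 3.4 kcal/mol; both barriers are in electronic energy in the gas phase. For the third, from B3LYP-D3(BJ)/def2-SVP to PBE0-D3(BJ)/def2-TZVP//B3LYP-D3(BJ)/def2-SVP the barrier, counted from the separated molecules, rises by 4.2 kcal/mol; both barriers are in electronic energy in the gas phase.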